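The first partner, `C[N-:7][N+:9]#[C:6]C(F)(F)F`, is a chain of three reacting atoms. C6 carries the trifluoromethyl group and is drawn with a triple bond to N9, which bears the positive formal charge. N7, with the negative formal charge, carries a methyl group. The second partner, `CO[C:3]#[C:8]C`, is an alkyne: C3 bears the methoxy group and C8 a methyl group.

Which bonds must change to reach `CO[c:3]1[c:6](C(F)(F)F)[n:9][n:7](C)[c:8]1C`? C6-C3 forms, and N7-C8 forms. This places the methoxy group next to the trifluoromethyl group in the product, and the two methyl groups on neighbouring ring atoms. The product as drawn holds a ring of five atoms.

What does the saddle point look like? There the reacting atoms C6, N9, N7, C8 and C3 form a ring of five atoms. This saddle point and the minima on both sides of it were optimised at B3LYP-D3(BJ)/def2-SVP; every other level enters as a single point on those geometries.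

How high is the climb, and how does the number depend on the level that is named with it? An energy needs its convention: the level is B3LYP-D3(BJ)/def2-SVP in the gas phase and the energies are given in electronic energy, unless something else is named; a barrier is counted from the complex of the two partners.

The shifts are taken one by one from the geometry's own level. What happens at the level whose name lacks the dispersion term? In the calculation, going from B3LYP-D3(BJ)/def2-SVP to B3LYP/def2-SVP//B3LYP-D3(BJ)/def2-SVP, in electronic energy in the gas phase, raises the barrier, counted from the complex of the two partners, by 1.4 kcal/mol.

And with the same name but the other basis set? Here going from B3LYP-D3(BJ)/def2-SVP to B3LYP-D3(BJ)/def2-TZVP//B3LYP-D3(BJ)/def2-SVP, in electronic energy in the gas phase, moves the barrier, counted from the complex of the two partners, by 0.4 kcal/mol, which counts as about the same.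

Three levels with other names remain. For one of them, going from B3LYP-D3(BJ)/def2-SVP to ωB97X-D/6-311+G(d,p)//B3LYP-D3(BJ)/def2-SVP, in electronic energy in the gas phase, raises the barrier, counted from the complex of the two partners, by 2.1 kcal/mol. For its neighbour, going from B3LYP-D3(BJ)/def2-SVP to ωB97X-D/def2-TZVP//B3LYP-D3(BJ)/def2-SVP, in electronic energy in the gas phase, raises the barrier, counted from the complex of the two partners, by 3.0 kcal/mol. For the remaining one, going from B3LYP-D3(BJ)/def2-SVP to ωB97M-V/def2-TZVP//B3LYP-D3(BJ)/def2-SVP, in electronic energy in the gas phase, raises the barrier, counted from the complex of the two partners, by 2.0 kcal/mol.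

What are the barriers themselves? Computed for this cycloaddition, the barrier in electronic energy above the complex of the two partners in the gas phase, always with the saddle point and the minima on both sides as optimised at B3LYP-D3(BJ)/def2-SVP, comes to 12.3 kcal/mol at B3LYP-D3(BJ)/def2-SVP, 13.7 kcal/mol at B3LYP/def2-SVP, 12.6 kcal/mol at B3LYP-D3(BJ)/def2-TZVP, 14.3 kcal/mol at ωB97M-V/def2-TZVP, 14.4 kcal/mol at ωB97X-D/6-311+G(d,p) and 15.3 kcal/mol at ωB97X-D/def2-TZVP.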